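Which bonds have to be made and broken between the labelled atoms of `CC/[N:1]=[C:9](\C)[CH-:2][N+:3]#[C:4]C>>CC[n:1]1[c:4](C)[n:3][cH:2][c:9]1C`? As drawn, from left to right, this step is a ring closure of a C-imidoyl nitrile ylide to an imidazole. You make one new bond, C4-N1. As for breaking, every bond of the reactant stays in place, and three of them change their order as drawn. C4-N3 drops from a triple bond to a double bond. C9-N1 drops to a single bond. C2-C9 rises to a double bond.

What are you looking at on the left? An open chain of five heavy atoms runs N1, C9, C2, N3, C4, and the reactant holds no ring. N1 carries an ethyl group and is doubly bonded to C9. C9 carries a methyl group and is singly bonded to C2. C2 carries one hydrogen and the formal negative charge. Its neighbour N3 carries the formal positive charge and is triply bonded to C4, and C4 carries the second methyl group.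

Where do the two ends of that chain meet? N1 and C4 are the ends, and the new bond C4-N1 joins them. What is new on the right? A five-membered ring closed by that bond, and neither C2 nor N3 carries a formal charge any more. C4 now bears its methyl group between the two ring nitrogens. N1 bears its ethyl group and two ring carbons, N3 bears its two ring neighbours alone, C9 bears its methyl group and C2 its hydrogen.

Both barriers are electronic energies in the gas phase, counted from the reactant at its lowest located minimum, on geometries from B3LYP-D3(BJ)/def2-SVP. -0.6 kcal/mol: by so much this step's barrier moves from B3LYP-D3(BJ)/def2-SVP, 1.3 kcal/mol, to ωB97M-V/def2-TZVP, 0.7 kcal/mol. The 40 steps of its class computed alike show -0.5 kcal/mol in the median for that change, eight of ten between -0.9 kcal/mol and +1.0 kcal/mol: this step lies inside that span. A small median move, -0.5 kcal/mol: what counts on a next step of this class computed alike is the allowance, 1.5 kcal/mol around the barrier at B3LYP-D3(BJ)/def2-SVP with the median added: it held in eight of ten or more of these steps. On this step itself 1.3 kcal/mol with the median added gives 0.8 kcal/mol, 0.1 kcal/mol from the 0.7 kcal/mol at ωB97M-V/def2-TZVP: within that allowance; taken as it is, the barrier at B3LYP-D3(BJ)/def2-SVP misses that at ωB97M-V/def2-TZVP by 0.6 kcal/mol; this step is itself among the 40 steps counted.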